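The bonds to be made in `O=[C:9]=[CH2:4].FC(F)[C:6]#[CH:7]>>O=[C:9]1[CH2:4][CH:7]=[C:6]1C(F)F` are C4-C7 and C9-C6, and no bond is drawn as breaking. C4-C9, a double bond on the left, drops to a single bond, and C6-C7, a triple bond on the left, drops to a double bond. The step drawn here, read from left to right, is a [2+2] cycloaddition of a ketene with an alkyne to a cyclobutenone. Partner A is `[CH2:4]=[C:9]=O`, which bears C4 and C9, and partner B is `[CH:7]#[C:6]C(F)F`, which bears C6 and C7. C9 is the central carbon of partner A and carries the oxygen, and C4 is its methylene end. C6 bears the difluoromethyl group and C7 bears a hydrogen. The product is a four-membered ring with a carbonyl group, and the difluoromethyl group stays on the ring. Three questions stand open. Which of the two new bonds has come further at the saddle point? Where does that point lie between the two ends? Which partner gives up electrons on the way there?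

The two new bonds stand at 2.57 Å for C4-C7 and 1.70 Å for C9-C6 at the transition state. The finished ring has a C4-C7 distance of 1.53 Å at the product end of the path and a C9-C6 distance of 1.50 Å. Bond orders put the progress of each bond on one scale. By bond order is meant the Wiberg bond order in the IAO basis, by charge the IAO charge, at B3LYP-D3(BJ)/def2-SVP. On that scale the calculation gives a bond order of 0.29 for C4-C7 at the transition state and a bond order of 0.61 for C9-C6. Counted as progress, C4-C7 stands at 29% of its change in bond order, and C9-C6 stands at 61% of its change in bond order. Along the path C4-C7 lags behind C9-C6, and the path runs in one stage. On average the two forming bonds stand at 45% of their change in bond order at the transition state, and the saddle point is central. As for the flow of electrons, partner B has given up 0.17 e of charge at the transition state, and partner A has taken up 0.17 e of charge at the transition state.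

The height of the step comes next. What follows is free energy (harmonic, 1 M) at B3LYP-D3(BJ)/def2-TZVP on geometries from B3LYP-D3(BJ)/def2-SVP in the gas phase, with each barrier counted from the separated molecules, wherever nothing else is named. The calculation arrives at a barrier that comes to 38.3 kcal/mol above the separated molecules, in free energy (harmonic, 1 M) at B3LYP-D3(BJ)/def2-TZVP//B3LYP-D3(BJ)/def2-SVP in the gas phase. What does it cost, in electronic energy, to bend each partner into shape? The 28.1 kcal/mol of electronic energy to distort partner A, the 10.0 kcal/mol of electronic energy to distort partner B and the electronic interaction energy of -13.8 kcal/mol between them add up to the barrier of 24.3 kcal/mol in electronic energy above the separated molecules at B3LYP-D3(BJ)/def2-SVP in the gas phase. And where does the step end? The two sides differ by a -21.9 kcal/mol reaction energy between the separate, relaxed molecules of the two sides, in free energy (harmonic, 1 M) at B3LYP-D3(BJ)/def2-TZVP//B3LYP-D3(BJ)/def2-SVP in the gas phase.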